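On the left of `CC[N:8]=[N+:9]=[N-:4].FC(F)(F)C[C:3]#[CH:1]>>CC[n:8]1[n:9][n:4][cH:1][c:3]1CC(F)(F)F`, an ethyl group sits on N8 of the azide. A methylene carrying the trifluoromethyl group sits on C3 of the alkyne, and C1 carries a hydrogen. N8-C3 and N4-C1 are the two new bonds. The ethyl group and the fluorinated chain therefore end up on neighbouring atoms of the product. That product, `CCn1nncc1CC(F)(F)F`, is a five-membered ring.

As drawn, from left to right, this step is a 1,3-dipolar cycloaddition of an azide to an alkyne.

The forecaster judged that this uncatalysed step would be sluggish. It reasoned that the trifluoromethyl group would draw electron density out of the alkyne and ease the attack of N4 on C1. Putting the two substituents side by side should push the barrier up a bit. The forecaster reasoned that trading two pi bonds for two sigma bonds in a stable ring would release energy, and that the fluorinated tail would have small effect on that balance.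

To put numbers on the climb, unless something else is named, barriers are counted from the separated molecules and given in electronic energy, in the gas phase, at ωB97M-V/def2-TZVP//B3LYP-D3(BJ)/def2-SVP. The calculation finds an 18.9 kcal/mol barrier in electronic energy above the separated molecules at ωB97M-V/def2-TZVP//B3LYP-D3(BJ)/def2-SVP in the gas phase. The blind forecast of 26.0 kcal/mol for the barrier in electronic energy above the separated molecules at ωB97M-V/def2-TZVP//B3LYP-D3(BJ)/def2-SVP in the gas phase turned out 7.1 kcal/mol too high.

A chemist planning a reaction will meet this same saddle point quoted in several other ways. Zero-point energy is the vibrational energy that a molecule keeps even at absolute zero. That correction brings a 19.6 kcal/mol barrier in electronic energy with zero-point energy above the separated molecules at ωB97M-V/def2-TZVP//B3LYP-D3(BJ)/def2-SVP in the gas phase. Then comes a 19.2 kcal/mol barrier in enthalpy above the separated molecules at ωB97M-V/def2-TZVP//B3LYP-D3(BJ)/def2-SVP in the gas phase. The next kind of energy opens with a 31.5 kcal/mol barrier in free energy (harmonic, 1 atm) above the separated molecules at ωB97M-V/def2-TZVP//B3LYP-D3(BJ)/def2-SVP in the gas phase. The treatment of the low modes leads to a 32.5 kcal/mol barrier in free energy (low modes after Grimme, 1 atm) above the separated molecules at ωB97M-V/def2-TZVP//B3LYP-D3(BJ)/def2-SVP in the gas phase. The standard state is the remaining choice, and it leads to a 29.6 kcal/mol barrier in free energy (harmonic, 1 M) above the separated molecules at ωB97M-V/def2-TZVP//B3LYP-D3(BJ)/def2-SVP in the gas phase. Its partner figure is a 30.7 kcal/mol barrier in free energy (low modes after Grimme, 1 M) above the separated molecules at ωB97M-V/def2-TZVP//B3LYP-D3(BJ)/def2-SVP in the gas phase.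

So far each count began with the two molecules apart. The two partners can also rest against each other, and that gives a second place to start. From there the calculation has a 22.6 kcal/mol barrier in electronic energy above the complex of the two partners at ωB97M-V/def2-TZVP//B3LYP-D3(BJ)/def2-SVP in the gas phase. The same start yields a 25.7 kcal/mol barrier in free energy (harmonic, 1 M) above the complex of the two partners at ωB97M-V/def2-TZVP//B3LYP-D3(BJ)/def2-SVP in the gas phase. Counted from the complex of the two partners the barrier in electronic energy at B3LYP-D3(BJ)/def2-SVP in the gas phase is 5.1 kcal/mol higher than counted from the separated molecules. Keep basis-set superposition in mind: with a double-zeta basis, partners that sit close use each other's basis functions, so the complex and the saddle point both come out a few kcal/mol too low relative to the separated molecules.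

What remains is where the step leads. The step delivers a -76.1 kcal/mol reaction energy in electronic energy between the separate, relaxed molecules of the two sides at ωB97M-V/def2-TZVP//B3LYP-D3(BJ)/def2-SVP in the gas phase. The path has a -71.8 kcal/mol reaction energy in electronic energy between the minima at the two ends of the path at ωB97M-V/def2-TZVP//B3LYP-D3(BJ)/def2-SVP in the gas phase. Beside it stands a -71.6 kcal/mol reaction energy in electronic energy between the minima at the two ends of the path at B3LYP-D3(BJ)/def2-SVP in the gas phase. The blind forecast of -62.0 kcal/mol for the reaction energy in electronic energy between the separate, relaxed molecules of the two sides at ωB97M-V/def2-TZVP//B3LYP-D3(BJ)/def2-SVP in the gas phase turned out 14.1 kcal/mol too high.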